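The bonds that have to be made and broken can be read from the reaction as drawn, `C=C[C:6]#[N+:4][O-:9].C/[N:2]=[CH:1]/CC(F)(F)F>>C=C[C:6]1=[N:4][O:9][C@@H:1](CC(F)(F)F)[N:2]1C`. The step drawn here, read from left to right, is a 1,3-dipolar cycloaddition of a nitrile oxide to an imine. Two bonds form: C6-N2 joins the carbon of the nitrile oxide to the imine nitrogen, and O9-C1 joins its oxygen to the imine carbon. None of the drawn bonds breaks. The nitrile oxide `C=C[C:6]#[N+:4][O-:9]` has a triple bond C6-N4, a formal positive charge on N4, a formal negative charge on O9 and a vinyl group on C6. The imine `C/[N:2]=[CH:1]/CC(F)(F)F` has a double bond N2-C1, with a methyl group on N2 and, on C1, one hydrogen and a trifluoroethyl group. The product `C=C[C:6]1=[N:4][O:9][C@@H:1](CC(F)(F)F)[N:2]1C` is a single neutral molecule containing a five-membered ring of O9, N4, C6, N2 and C1: one oxygen, two nitrogens and two carbons. In this ring, C6-N4 drops to a double bond and N2-C1 drops to a single bond. The formal charges on N4 and O9 are gone. C1 is a stereocentre in the product, drawn as one configuration, and it carries the new bond to O9 alongside its hydrogen and its trifluoroethyl group. The geometries, the harmonic frequencies and the energies all come from one level, B3LYP-D3(BJ)/def2-SVP in the gas phase; in this class two molecules become one; a reaction energy here is the product side's energy less the reactant side's, taken between the separate, relaxed molecules of the two sides. For this step the calculation gives a reaction energy of -40.0 kcal/mol in electronic energy and of -35.7 kcal/mol with zero-point energy: its correction is +4.3 kcal/mol. The correction is a change in zero-point energy, the energy that every vibration keeps even at absolute zero: where two molecules join, part of their translation and rotation turns into new vibrations, which add to the product side's zero-point energy. Over all 22,029 computed steps in which two molecules become one, whatever their class, none larger than 28 non-hydrogen atoms, +4.5 kcal/mol is the median correction, and from +3.4 kcal/mol to +5.6 kcal/mol lie four in five; for a similar step of a class not counted here: add 4.5 kcal/mol to its electronic reaction energy; margin 1.1 kcal/mol. That margin comes from the classes counted, most of them cycloadditions, and holds less often outside them. For the 74 steps counted in this class alone the correction has a median of +4.1 kcal/mol and spans +3.5 kcal/mol to +5.0 kcal/mol in four cases of five; the step told here stands inside that range. The class's rule gives a further step's reaction energy with zero-point energy as its electronic reaction energy plus 4.1 kcal/mol, give or take 0.9 kcal/mol (how far that range reaches from its median); such a margin covers the correction alone and says nothing of how accurate either reaction energy is. For this step the count of molecules alone leads to -35.5 kcal/mol, the calculation to -35.7 kcal/mol: a gap of 0.2 kcal/mol, inside the count's margin of 1.1 kcal/mol. By the class's median, -40.0 kcal/mol plus 4.1 kcal/mol, the estimate for this step is -35.9 kcal/mol: a gap of 0.2 kcal/mol to the computed -35.7 kcal/mol, inside the class's margin of 0.9 kcal/mol; on this step neither rule is the closer.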